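Which bonds have to be made and broken in `[CH2:2]=[S+:7][O-:9].CC(=O)[C:3]#[CH:5]>>CC(=O)[C:3]1=[CH:5][O:9][S:7][CH2:2]1`? Two bonds form, C2-C3 and O9-C5. As drawn, from left to right, this step is a 1,3-dipolar cycloaddition of a sulfine (a thiocarbonyl oxide) to an alkyne. Now look at the two partners on the left. In `[CH2:2]=[S+:7][O-:9]`, C2 is a methylene end, double-bonded to S7; S7 carries the formal positive charge and O9 the formal negative one. In `[CH:5]#[C:3]C(C)=O`, C3 and C5 share a triple bond; C5 bears a hydrogen, and C3 bears an acetyl group. What becomes of those two multiple bonds? C2-S7 drops to a single bond, and C3-C5 becomes a double bond. And which bond breaks outright? As drawn, none does. You are left with one molecule on the right, `CC(=O)[C:3]1=[CH:5][O:9][S:7][CH2:2]1`, and its five-membered ring is made up of C2, C3, C5, O9 and S7. Both formal charges are gone from this drawing.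

A reaction energy here is the product side's energy less the reactant side's, taken between the separate, relaxed molecules of the two sides; the class is one in which two molecules become one; geometries, harmonic frequencies and energies are all computed at B3LYP-D3(BJ)/def2-SVP in the gas phase. A correction of +5.4 kcal/mol leads from this step's reaction energy of -74.1 kcal/mol in electronic energy to -68.7 kcal/mol with zero-point energy. The correction is a change in zero-point energy, the energy that every vibration keeps even at absolute zero: two molecules end as one, so free motion has turned into further vibrations, and the product side holds more zero-point energy. Over 22,029 computed steps of every class in which two molecules become one (up to 28 non-hydrogen atoms), the correction has a median of +4.5 kcal/mol, and four in five lie between +3.4 kcal/mol and +5.6 kcal/mol; for a similar step of a class not counted here: add 4.5 kcal/mol to its electronic reaction energy; margin 1.1 kcal/mol. That count is mostly of cycloadditions, though, and a whole class of any kind can lie outside its margin. In this class by itself 679 steps are counted: a median correction of +4.3 kcal/mol, with four in five from +3.8 kcal/mol to +4.8 kcal/mol; this step's own correction lies over that range. For a further step of the class: add 4.3 kcal/mol to its electronic reaction energy to obtain the one with zero-point energy; margin 0.5 kcal/mol, that range's farthest reach from its median; neither margin says how accurate a reaction energy is at this level: each measures the spread of the correction. For this step the count of molecules alone leads to -69.6 kcal/mol, the calculation to -68.7 kcal/mol: a gap of 0.9 kcal/mol, inside the count's margin of 1.1 kcal/mol. With the class's median instead, -74.1 kcal/mol plus 4.3 kcal/mol makes -69.8 kcal/mol, 1.1 kcal/mol away from the computed -68.7 kcal/mol, outside the class's margin of 0.5 kcal/mol; here the coarser rule comes nearer. Oxidised sulfur needs a larger basis than def2-SVP. With the geometries unchanged, a better level, ωB97M-V/def2-TZVP, gives this step an electronic reaction energy of -59.6 kcal/mol.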